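What bonds change in this step, what barrier does the calculation give it, and what margin belongs to a further step of its class?

In `[H]/N=[CH:3]/[C:4](=[O:5])[C:1](N)=O>>[O+:5]#[C-:4].[H]/N=[CH:3]/[C:1](N)=O`, C4 is a ketone carbon, double-bonded to O5 and flanked by two carbons: C3, which bears one hydrogen and a double bond to an imine nitrogen with its own hydrogen, and C1, the carbon of a primary amide group, with its carbonyl oxygen and its amino group. A carbon-carbon bond forms, two carbon-carbon bonds break and a carbon-oxygen double bond becomes a triple bond: this pattern the step shares with the other members of its class, steps that start from one molecule, all from two public data sets, all recomputed at one level. In the steps of one class the same bonds change and the same ones share an atom; the members have at most 10 non-hydrogen atoms.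

The reactant is one open-chain molecule of seven non-hydrogen atoms, and it gives two products. C1-C4 breaks and C4-C3 breaks, so C4 is then bonded to O5 alone. C1-C3 forms in the same step. At the saddle point C1, C3 and C4 form a three-membered ring, and O5 lies outside it. One product is carbon monoxide, `[C-:4]#[O+:5]`, where C4-O5 rises to a triple bond, with a formal negative charge on C4 and a formal positive charge on O5. The other is `[H]/N=[CH:3]/[C:1](N)=O`, where the new C1-C3 bond joins the imine carbon directly to the amide carbon.

In this class one molecule passes through the saddle point; its barriers here are measured from the minimum at the reactant end of the path, at B3LYP-D3(BJ)/def2-SVP, gas phase, on that level's own geometries and harmonic frequencies. The zero-point energy is the vibrational energy left at absolute zero; the saddle point's share less the starting point's is added to the electronic barrier. The electronic barrier of this step, 72.6 kcal/mol, becomes 69.0 kcal/mol with zero-point energy: the correction amounts to -3.6 kcal/mol. 36 of this class's steps give a median correction of -3.2 kcal/mol; their middle four fifths span -4.1 kcal/mol to -2.7 kcal/mol; the step told here lies inside that range. The rule to carry over: electronic barrier less 3.2 kcal/mol gives the barrier with zero-point energy, within 0.9 kcal/mol for at least four in five counted steps. Checked on this step itself: 69.4 kcal/mol from the rule, 69.0 kcal/mol from the calculation, a distance of 0.4 kcal/mol, inside the margin.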